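Which groups sit on the reacting atoms of `C1CC1[C:2]([CH:8]=[CH2:5])=[CH2:9].CC(=O)OC[CH:1]=[O:6]>>CC(=O)OC[C@@H:1]1[CH2:9][C:2](C2CC2)=[CH:8][CH2:5][O:6]1`? C2 carries the cyclopropyl ring and is bonded to the methylene end C9. C1 carries the acetoxymethyl group and the carbonyl oxygen O6. Two bonds form, C9-C1 and C5-O6, and a ring of six atoms closes. C2-C8 rises to a double bond, while C9-C2, C8-C5 and C1-O6 each drop to a single bond.

The step drawn here, read from left to right, is a hetero-Diels-Alder reaction of a diene with a heterodienophile.

What would such a step cost? The forecaster reasoned that the cyclopropyl group is a weak donor and that the acetoxymethyl group withdraws weakly through its chain. The forecaster judged the reaction to stay unactivated and uncatalysed. The forecaster expected a harder climb than in the all-carbon case because the carbonyl pi bond is poorly matched to the diene. The forecaster reasoned that two pi bonds give way to two sigma bonds, one of them a strong carbon-oxygen bond. It expected a clearly exothermic step, somewhat less so than the all-carbon case.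

What convention do the energies follow? Unless something else is named, barriers are counted from the separated molecules and given in electronic energy, in the gas phase, at ωB97M-V/def2-TZVP//B3LYP-D3(BJ)/def2-SVP. The exo transition state, with its ring of six atoms, has a barrier that comes to 22.9 kcal/mol in electronic energy above the separated molecules at ωB97M-V/def2-TZVP//B3LYP-D3(BJ)/def2-SVP in the gas phase. The blind forecast of 25.0 kcal/mol for the barrier in electronic energy above the separated molecules at ωB97M-V/def2-TZVP//B3LYP-D3(BJ)/def2-SVP in the gas phase was 2.1 kcal/mol too high.

From where should the count start? Taken from the other zero, the same saddle point has a barrier that comes to 24.9 kcal/mol in electronic energy above the complex of the two partners at ωB97M-V/def2-TZVP//B3LYP-D3(BJ)/def2-SVP in the gas phase. How far apart do the two zeros stand at the level of the geometry? Counted from the complex of the two partners the barrier in electronic energy at B3LYP-D3(BJ)/def2-SVP in the gas phase is 3.8 kcal/mol higher than counted from the separated molecules. One caution: in a basis of this size each partner borrows the other's basis functions once the two are close, which lowers the complex and the transition state by a few kcal/mol against the separated molecules (basis-set superposition).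

Does the method matter as well? With the structures held fixed, the barrier in electronic energy above the separated molecules in the gas phase, always with the saddle point and the minima on both sides as optimised at B3LYP-D3(BJ)/def2-SVP, comes to 17.1 kcal/mol at B3LYP-D3(BJ)/def2-SVP, 15.8 kcal/mol at B3LYP-D3(BJ)/6-31G(d), 20.7 kcal/mol at ωB97X-D/def2-SVP, 23.3 kcal/mol at ωB97X-D/def2-TZVP and 22.9 kcal/mol at ωB97M-V/def2-TZVP. Going from B3LYP-D3(BJ)/def2-SVP to B3LYP-D3(BJ)/6-31G(d)//B3LYP-D3(BJ)/def2-SVP, in electronic energy in the gas phase, lowers the barrier, counted from the separated molecules, by 1.3 kcal/mol. Going from B3LYP-D3(BJ)/def2-SVP to ωB97X-D/def2-SVP//B3LYP-D3(BJ)/def2-SVP, in electronic energy in the gas phase, raises the barrier, counted from the separated molecules, by 3.6 kcal/mol, and going from B3LYP-D3(BJ)/def2-SVP to ωB97X-D/def2-TZVP//B3LYP-D3(BJ)/def2-SVP, in electronic energy in the gas phase, raises the barrier, counted from the separated molecules, by 6.2 kcal/mol.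

Does a continuum medium move the barrier? Going from the gas phase to a conductor-like polarizable continuum model of acetonitrile at B3LYP-D3(BJ)/def2-SVP, in electronic energy, moves the barrier, counted from the separated molecules, by 0.3 kcal/mol: the two values count as about the same, and going from the gas phase to the SMD (solvation model based on density) continuum model of acetonitrile at B3LYP-D3(BJ)/def2-SVP, in electronic energy, moves the barrier, counted from the separated molecules, by 0.3 kcal/mol: the two values count as about the same. Going from the gas phase to a conductor-like polarizable continuum model of toluene at B3LYP-D3(BJ)/def2-SVP, in electronic energy, moves the barrier, counted from the separated molecules, by 0.2 kcal/mol: the two values count as about the same, and going from the gas phase to the SMD (solvation model based on density) continuum model of toluene at B3LYP-D3(BJ)/def2-SVP, in electronic energy, moves the barrier, counted from the separated molecules, by 0.3 kcal/mol: the two values count as about the same.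

Where does the step lead? The two sides show a -29.0 kcal/mol reaction energy in electronic energy between the separate, relaxed molecules of the two sides at ωB97M-V/def2-TZVP//B3LYP-D3(BJ)/def2-SVP in the gas phase. The blind forecast of -25.0 kcal/mol for the reaction energy in electronic energy between the separate, relaxed molecules of the two sides at ωB97M-V/def2-TZVP//B3LYP-D3(BJ)/def2-SVP in the gas phase was 4.0 kcal/mol too high. The path shows a -27.8 kcal/mol reaction energy in electronic energy between the minima at the two ends of the path at ωB97M-V/def2-TZVP//B3LYP-D3(BJ)/def2-SVP in the gas phase. It also shows a -26.3 kcal/mol reaction energy in electronic energy between the minima at the two ends of the path at B3LYP-D3(BJ)/def2-SVP in the gas phase.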